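When this molecule sheds its nitrogen, which bond gives way first? I write the step down: `O=[N+]([O-])c1ccc[c:8]([C:2](=O)[N:6]=[N+:3]=[N-:5])c1>>[N:5]#[N:3].O=[N+]([O-])c1ccc[c:8]([N:6]=[C:2]=O)c1`. As drawn, from left to right, this step is a Curtius rearrangement.

I read the labels. C8 is a ring carbon, and it carries the carbonyl carbon C2. C2 carries N6, and N6 is the inner end of the chain of three nitrogens, N6, N3, N5. A nitro group sits on the same ring, meta to C8.

Now the bookkeeping. C8-C2 breaks. N6-N3 breaks. C8-N6 forms. Two bonds break and one forms, so the ring moves from C2 to N6, and N3 and N5 leave as a molecule. C2-N6 rises to a double bond. N3-N5 ends up as a triple bond.

That is a lot of change. Does it run as one event, or is there a stop on the way? The path has a single stage.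

So I go straight to the saddle point. It has lengths of 2.11 Å for C8-N6 and 1.56 Å for C8-C2 and 1.79 Å for N6-N3 at the transition state. I set two of these beside the reactant, which has N6-N3 measuring 1.24 Å at the reactant end of the path and C8-C2 measuring 1.49 Å. For the new bond, the product has C8-N6 measuring 1.39 Å at the product end of the path.

Lengths alone are a poor yardstick here, and I want a common scale for the three bonds. I take this one: by bond order is meant the Wiberg bond order in the IAO basis, by charge the IAO charge, at B3LYP-D3(BJ)/def2-SVP. Now, how far has each bond come? N6-N3 has covered 66% of the way to its product bond order at the transition state. Next, C8-C2 has covered 22% of the way to its product bond order. And C8-N6 has covered 16% of the way to its product bond order. I check the two breaking bonds directly: the bond order of C8-C2 at the transition state, 0.79, is larger than that of N6-N3, 0.49.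

Back to my question. As for the sequence, along the path C8-C2 lags behind N6-N3, and along the path N6-N3 changes before C8-N6.

What does the motion across the saddle point carry? The saddle point has a single imaginary frequency of 559i cm-1. In that motion, N6-N3 makes up 69% of the stretching of the three forming and breaking bonds in the imaginary mode.

Where between reactant and product does this point lie? The transition state is early, and on average the three forming and breaking bonds stand at 35% of their change in bond order at the transition state.

Now I ask about height. Barriers are counted from the minimum at the reactant end of the path; unless something else is named they are given in free energy (low modes after Grimme, 1 M), in the gas phase, at ωB97M-V/def2-TZVP//B3LYP-D3(BJ)/def2-SVP. The climb comes out as a 27.9 kcal/mol barrier in free energy (low modes after Grimme, 1 M) above the minimum at the reactant end of the path at ωB97M-V/def2-TZVP//B3LYP-D3(BJ)/def2-SVP in the gas phase.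

Where does the step end? I finish with a reaction energy in free energy (low modes after Grimme, 1 M) between the minima at the two ends of the path at ωB97M-V/def2-TZVP//B3LYP-D3(BJ)/def2-SVP in the gas phase that comes to -59.3 kcal/mol.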